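Which groups sit on the reacting atoms of `O=[C:1]1[CH2:6][C:7](C(F)(F)F)=[CH:5][C@@H:8](c2ccccc2)[O:3]1`? C8 carries a phenyl group and is bonded to O3. C7 carries a trifluoromethyl group and a double bond to C5. C1 is a carbonyl carbon, joined to C6 and O3. The drawn ring has six members.

What must change in this ring? The step as drawn is `O=[C:1]1[CH2:6][C:7](C(F)(F)F)=[CH:5][C@@H:8](c2ccccc2)[O:3]1>>O=[C:1]=[O:3].FC(F)(F)[C:7](=[CH2:6])/[CH:5]=[CH:8]/c1ccccc1`. The step drawn here, read from left to right, is a retro-hetero-Diels-Alder loss of carbon dioxide from a 3,6-dihydro-2-pyranone to a diene. C6-C1 and C8-O3 break, and carbon dioxide leaves. O3-C1 rises to a double bond in that small molecule. In the diene, C6-C7 rises to a double bond. C5-C8 rises to a double bond as well, and C7-C5 drops to a single bond.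

What would the structures lead one to anticipate for the energy? The forecaster reasoned that two strong bonds must stretch at once and that the ring must flatten. The phenyl group on C8 should pull that barrier down. The forecaster argued that losing carbon dioxide and gaining an extended conjugated diene would more than repay the lost ester bonds. It expected a downhill electronic reaction energy.

How high is the saddle point, then? What follows is electronic energy at ωB97M-V/def2-TZVP on geometries from B3LYP-D3(BJ)/def2-SVP in the gas phase wherever nothing else is named, with each barrier counted from the reactant at its lowest located minimum. For this climb the calculation has a barrier in electronic energy above the reactant at its lowest located minimum at ωB97M-V/def2-TZVP//B3LYP-D3(BJ)/def2-SVP in the gas phase that comes to 41.2 kcal/mol. The blind forecast of 34.0 kcal/mol for the barrier in electronic energy above the reactant at its lowest located minimum at ωB97M-V/def2-TZVP//B3LYP-D3(BJ)/def2-SVP in the gas phase lies 7.2 kcal/mol under the calculated value.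

How does the kind of energy move that number? The first rung of the ladder is a barrier in electronic energy with zero-point energy above the reactant at its lowest located minimum at ωB97M-V/def2-TZVP//B3LYP-D3(BJ)/def2-SVP in the gas phase that comes to 38.9 kcal/mol. Enthalpy brings a barrier in enthalpy above the reactant at its lowest located minimum at ωB97M-V/def2-TZVP//B3LYP-D3(BJ)/def2-SVP in the gas phase that comes to 39.1 kcal/mol. Free energy comes next, with a barrier in free energy (harmonic, 1 atm) above the reactant at its lowest located minimum at ωB97M-V/def2-TZVP//B3LYP-D3(BJ)/def2-SVP in the gas phase that comes to 39.9 kcal/mol. Treating the low modes after Grimme gives a barrier in free energy (low modes after Grimme, 1 atm) above the reactant at its lowest located minimum at ωB97M-V/def2-TZVP//B3LYP-D3(BJ)/def2-SVP in the gas phase that comes to 39.2 kcal/mol.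

The standard state fixes the reference concentration of each dissolved species, the amount per volume to which its free energy is referred. A molar reference gives a barrier in free energy (harmonic, 1 M) above the reactant at its lowest located minimum at ωB97M-V/def2-TZVP//B3LYP-D3(BJ)/def2-SVP in the gas phase that comes to 39.9 kcal/mol. With the low modes after Grimme, the same reference gives a barrier in free energy (low modes after Grimme, 1 M) above the reactant at its lowest located minimum at ωB97M-V/def2-TZVP//B3LYP-D3(BJ)/def2-SVP in the gas phase that comes to 39.2 kcal/mol.

Where else can the count start? The path has a zero of its own, and from it the calculation reaches a barrier in electronic energy above the minimum at the reactant end of the path at ωB97M-V/def2-TZVP//B3LYP-D3(BJ)/def2-SVP in the gas phase that comes to 41.2 kcal/mol.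

Where does the step lead? The path ends with a reaction energy in electronic energy between the minima at the two ends of the path at B3LYP-D3(BJ)/def2-SVP in the gas phase that comes to -4.4 kcal/mol. The calculation also has a reaction energy in electronic energy between the minima at the two ends of the path at ωB97M-V/def2-TZVP//B3LYP-D3(BJ)/def2-SVP in the gas phase that comes to -1.9 kcal/mol. The products give a reaction energy in electronic energy between the separate, relaxed molecules of the two sides at ωB97M-V/def2-TZVP//B3LYP-D3(BJ)/def2-SVP in the gas phase that comes to 0.1 kcal/mol. The blind forecast of -14.0 kcal/mol for the reaction energy in electronic energy between the separate, relaxed molecules of the two sides at ωB97M-V/def2-TZVP//B3LYP-D3(BJ)/def2-SVP in the gas phase lies 14.1 kcal/mol under the calculated value.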